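`CC(C)(C)c1ccc[c:7]([N+:9]#[C-:6])c1`

Reacting atoms, read off the drawing: C7 is a ring carbon of a benzene ring and carries a two-atom group, with N9 attached to the ring and C6 at the free end, joined to N9 by a triple bond. The tert-butyl group stands on the ring carbon meta to C7, and one unsubstituted ring carbon lies between the two substituted positions. The reaction as drawn: `CC(C)(C)c1ccc[c:7]([N+:9]#[C-:6])c1>>CC(C)(C)c1ccc[c:7]([C:6]#[N:9])c1`. As drawn, from left to right, this step is a rearrangement of an isocyanide to a nitrile.

Take the reactant. N9 carries a formal plus charge and C6 a formal minus charge, so the molecule is neutral overall, with the two charges on neighbouring atoms. C6 has N9 as its one neighbour and bears no hydrogen. N9 has two neighbours, C7 and C6. C7 has three: its two ring neighbours and N9, and each of those ring neighbours bears a hydrogen. The tert-butyl group is a quaternary carbon attached to the ring with three methyl groups on it, and none of its atoms carries a label.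

Two bonds change in this step. C7-N9 breaks and C7-C6 forms. The ring remains six carbons with four hydrogens, and the tert-butyl group remains meta to C7. Reactant and product hold the same atoms, so they are isomers. In the product C7 bears C6 through the new bond, C6 has its triple bond to N9, and N9 is a terminal atom, with neither atom carrying a formal charge.

Gas phase, electronic energies, barriers from the reactant at its lowest located minimum; the geometries come from B3LYP-D3(BJ)/def2-SVP. -2.8 kcal/mol: by so much this step's barrier moves from B3LYP-D3(BJ)/def2-SVP, 42.1 kcal/mol, to B3LYP-D3(BJ)/def2-TZVP, 39.3 kcal/mol. Its class, 192 steps computed alike, has a median of -2.8 kcal/mol for that change, with eight of ten from -3.4 kcal/mol to -2.5 kcal/mol: this step lies inside that span. What to allow for on a next step of this class computed alike: 0.6 kcal/mol around the barrier at B3LYP-D3(BJ)/def2-SVP with the class's median added, as in eight of ten or more of these steps. On this step itself 42.1 kcal/mol with the median added gives 39.3 kcal/mol, 0.0 kcal/mol from the 39.3 kcal/mol at B3LYP-D3(BJ)/def2-TZVP: within that allowance.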